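Which bonds have to be made and broken in `COC[C:2](/[CH:9]=[CH:7]\[CH:1]=[CH2:6])=[C:8]=O>>COC[C:2]1=[CH:9][CH:7]=[CH:1][CH2:6][C:8]1=O`? Read the labels and you find one bond to make, C8-C6, and none to break outright. What are those two atoms? C8 is the ketene carbon, double bonded to its oxygen and to C2. C6 is the methylene end of the chain, double bonded to C1. What links them? Walk along the chain: C8, C2, C9, C7, C1, C6, six carbons in a row. The C9-C7 double bond is drawn cis, with C2 and C1 on the same side of it.

What happens to the double bonds along that chain? You have three of them in the reactant: C8-C2, C9-C7 and C1-C6. Each drops to a single bond. The two links between them, C2-C9 and C7-C1, each rise to a double bond. Three curved arrows running round the chain draw the change.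

And what do you get? A six-membered ring of carbons, with a ketone at C8 and the ring double bonds C2-C9 and C7-C1 joined through C9-C7. Check the ends of the old chain. C8 had two double bonds; it now has one, to oxygen, and single bonds to C2 and C6. C6 had one double bond; it now has single bonds to C1 and C8.

How high is the barrier to this ring closure?

Energies are electronic, at B3LYP-D3(BJ)/def2-SVP; the barrier is counted from the minimum at the reactant end of the path; each number in a solvent rests on single points at the gas-phase geometries and is set against the gas phase; 0.5 kcal/mol or less counts as about the same. For this closure the calculation gives a barrier of 6.0 kcal/mol in the gas phase. The new bond C8-C6 joins the two ends of the drawn chain. With the conductor-like model, acetonitrile lowers the barrier by 0.4 kcal/mol; toluene lowers it by 0.2 kcal/mol: both count as about the same as in the gas phase. The methoxymethyl group stands on C2 in both drawn structures. With SMD, acetonitrile lowers the barrier by 0.5 kcal/mol; toluene lowers it by 0.5 kcal/mol: both count as about the same as in the gas phase. The oxygen on C8 stays doubly bonded in both drawn structures. Which of the two continuum models is used, the conductor-like one or SMD, moves the barrier by no more than 0.5 kcal/mol for either solvent. C6 carries two hydrogens in both drawn structures. By charge is meant the IAO charge. The labelled atoms are the carbons C8, C2, C9, C7, C1 and C6, and the bonds that change at them are C8-C6, which forms, C2-C9 and C7-C1, which rise to double bonds, and C8-C2, C9-C7 and C1-C6, which drop to single bonds. The labelled atoms bear 0.12 e less charge, whatever its sign, at the transition state than at the reactant end of the path. Take 100 steps computed alike whose labelled atoms bear over 0.10 e less charge, signs aside, at the transition state: acetonitrile in the conductor-like model lowers the barrier in 31 of them, leaves it about the same in 36 and raises it in 33; this step is among the 36 with about the same barrier; in SMD acetonitrile leaves this step's barrier about the same.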